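Start at the nitrogen. In `C[N+:6](C)([CH2:3][CH3:5])[CH-:8][c:9]1ccncc1`, N6 carries a formal plus charge and holds two methyl groups, an ethyl group and C8. C3 is the ethyl carbon bound to N6, and C5 is the methyl end of that ethyl group, with H5 as one of its three hydrogens. C8 is bonded directly to N6, carries a formal minus charge and one hydrogen, and is joined through C9 to a pyridine ring. The ring nitrogen stands opposite C9. So the plus and the minus sit on neighbouring atoms, N6 and C8.

The step as drawn is `C[N+:6](C)([CH2:3][CH3:5])[CH-:8][c:9]1ccncc1>>[CH2:5]=[CH2:3].C[N:6](C)[CH2:8][c:9]1ccncc1`. As drawn, from left to right, this step is an alpha',beta elimination of a free ammonium ylide over five centres, the ylide carbon taking the beta hydrogen, giving an alkene and a tertiary amine. One bond forms and two break: H5-C8 forms, H5-C5 breaks and C3-N6 breaks. C5-C3 rises to a double bond. C3 gives up N6 and stays bonded to C5, and C5 gives up H5. The products are `[CH2:5]=[CH2:3]`, built from C3 and C5, and `C[N:6](C)[CH2:8][c:9]1ccncc1`, which keeps N6, its two methyl groups, C8 and the pyridine ring. C8 ends up with two hydrogens, the former H5 among them, and N6 ends up neutral with three carbon groups on it.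

From here on, energies are given in electronic energy at B3LYP-D3(BJ)/def2-SVP in the gas phase, unless something else is named, and a barrier is counted from the minimum at the reactant end of the path. The bond orders are of Wiberg's kind, in the IAO basis and the charges are IAO charges.

Watch H5 and C3-N6 here: at 5% of the stretch of the path in which the bonds change the electronic energy at B3LYP-D3(BJ)/def2-SVP in the gas phase is 5.1 kcal/mol above the minimum at the reactant end of the path, with H5-C8 at 2.19 Å (bond order 0.04), H5-C5 at 1.11 Å (0.90), C3-N6 at 1.67 Å (0.79).

Where on the path does the transition state lie? The transition state comes at 56% of the stretch of the path in which the bonds change. What are the lengths and bond orders of the changing bonds there? At 56% of the stretch of the path in which the bonds change the electronic energy at B3LYP-D3(BJ)/def2-SVP in the gas phase is 12.1 kcal/mol above the minimum at the reactant end of the path, with H5-C8 at 1.63 Å (bond order 0.28), H5-C5 at 1.24 Å (0.64), C3-N6 at 2.25 Å (0.31). How far have the three bonds gone by then? The three forming and breaking bonds have made 43% of their change in bond order at the transition state, on average: by that measure (under 40% early, over 60% late) it is central; where it lies on the way, in per cent of the stretch, is another measure. And at the transition state itself, which of the bonds is out in front? At the transition state, C3-N6 is further along than H5-C8, and H5-C5 and H5-C8 are about equally far along at the transition state.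

How high is the top of the climb? In the calculation the climb comes out as a barrier of 12.1 kcal/mol in electronic energy above the minimum at the reactant end of the path at B3LYP-D3(BJ)/def2-SVP in the gas phase. Beside it stands a barrier of 21.8 kcal/mol in electronic energy above the minimum at the reactant end of the path at ωB97M-V/def2-TZVP//B3LYP-D3(BJ)/def2-SVP in the gas phase.

Do the bonds on N6 and on H5 change together or one after the other? Along the path C3-N6 changes before H5-C5, and along the path H5-C5 and H5-C8 change together. For the nitrogen bond, C3-N6 is half changed at 38% of the stretch of the path in which the bonds change, and for the two bonds to H5, H5-C5 is half changed at 62% of that stretch and H5-C8 is half changed at 63% of that stretch. The path has a single stage.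

Now look at H5-C8 and C3-N6 again: at 95% of the stretch of the path in which the bonds change the electronic energy at B3LYP-D3(BJ)/def2-SVP in the gas phase is 11.2 kcal/mol below the minimum at the reactant end of the path, with H5-C8 at 1.11 Å (bond order 0.88), H5-C5 at 2.09 Å (0.04), C3-N6 at 2.45 Å (0.08).

At 95% of that stretch the path is not yet at its end: the energy there lies 15.1 kcal/mol above the minimum at the product end of the path. The calculation gives a reaction energy in electronic energy between the minima at the two ends of the path at B3LYP-D3(BJ)/def2-SVP in the gas phase that comes to -26.3 kcal/mol.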